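`[H]/N=[C:1](\O[CH:2]=[C:3](C)C)[NH2:9]`

Four atoms make up the ring in which everything happens here: C1, C2, C3 and N9. In the starting material `[H]/N=[C:1](\O[CH:2]=[C:3](C)C)[NH2:9]` two of the four sides of that ring are already bonds. N9 is the amino nitrogen, and it sits on C1, the carbon that also carries the imine nitrogen and the oxygen. That oxygen leads on to C2, and C2 is double-bonded to C3, the carbon with the two methyl groups. C1 and C2 are thus held one atom apart by the oxygen bridge, with no bond between them as drawn.

The product is `[H]/N=[C:1]1\O[CH:2]1[C:3](C)(C)[NH2:9]`. Reading one structure against the other gives the list of changes. C1-C2 forms, and with the oxygen that closes a small ring of three atoms. C3-N9 forms, so the amino group ends up on the carbon with the two methyl groups. C1-N9 breaks. C3-C2 drops to a single bond. In plain terms the amino group walks from C1 to C3, while C1 takes hold of C2 in exchange.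

That leaves several things open. How high is the climb? Where on the way does the top lie? Does the nitrogen let go of C1 as it takes hold of C3, or does it hold on to both carbons for a while?

Two conventions are needed to follow the path. On the bonds, by bond order is meant the Wiberg bond order in the IAO basis. On the energies, what follows is electronic energy at B3LYP-D3(BJ)/def2-SVP in the gas phase wherever nothing else is named, with each barrier counted from the minimum at the reactant end of the path.

The place to look at is the top of the hill, and the transition state lies at 48% of the stretch of the path in which the bonds change. The height of the climb comes out as a barrier in electronic energy above the minimum at the reactant end of the path at B3LYP-D3(BJ)/def2-SVP in the gas phase that comes to 82.6 kcal/mol. A single-point energy on the same geometries yields a barrier in electronic energy above the minimum at the reactant end of the path at ωB97M-V/def2-TZVP//B3LYP-D3(BJ)/def2-SVP in the gas phase that comes to 80.6 kcal/mol.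

Just past the top, the thing to watch is the nitrogen and its two carbon neighbours, along with the gap across the oxygen bridge. There, 51% into the stretch of the path in which the bonds change, the electronic energy at B3LYP-D3(BJ)/def2-SVP in the gas phase stands at 82.1 kcal/mol above the minimum at the reactant end of the path; C1-C2 is 1.73 Å long (bond order 0.50), C3-N9 is 1.77 Å long (0.66), C1-N9 is 1.53 Å long (0.82).

The question about the nitrogen's two bonds has a direct answer from the computed path: along the path C3-N9 changes before C1-N9.

What remains is the product end of the stretch. The points to check there are the distance from the nitrogen to its old carbon and the lengths of the two new bonds. At that end, 99% into the stretch of the path in which the bonds change, the electronic energy at B3LYP-D3(BJ)/def2-SVP in the gas phase stands at 48.2 kcal/mol above the minimum at the reactant end of the path; C1-C2 is 1.47 Å long (bond order 0.94), C3-N9 is 1.47 Å long (0.98), C1-N9 is 2.12 Å long (0.13).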